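`COc1ccccc1[C:3]#[N+:7][N-:2][C:4](OC)=[CH2:9]`

Let us start with the chain as drawn. C3 carries an aryl ring with a methoxy group on the carbon next to the point of attachment, and C3 is triply bonded to N7, which bears a formal plus charge. N2 bears the formal minus charge and is bonded to C4, which carries another methoxy group and a double bond to the methylene end, C9. On the board the step looks like this: `COc1ccccc1[C:3]#[N+:7][N-:2][C:4](OC)=[CH2:9]>>COc1ccccc1[C:3]1=[N:7][N:2]=[C:4](OC)[CH2:9]1`.

One new bond forms, C3-C9, and it joins the two ends of the chain. The product holds a five-membered ring. N2-C4 rises to a double bond, C4-C9 drops to a single bond, and C3-N7 goes from triple to double. The step drawn here, read from left to right, is a 1,5-electrocyclisation of an N-vinyl nitrile imine.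

How high is the barrier to this closure? What number do we quote for this one saddle point when we change the kind of energy, and what number when we change the level? Which way does each change move it?

Let us fix our terms. For what comes now, unless the sentence names something else, read every energy as electronic energy at ωB97M-V/def2-TZVP on geometries from B3LYP-D3(BJ)/def2-SVP in the gas phase and every barrier as measured from the reactant at its lowest located minimum. The calculation finds for this closure an 11.4 kcal/mol barrier above the reactant at its lowest located minimum, in electronic energy at ωB97M-V/def2-TZVP//B3LYP-D3(BJ)/def2-SVP in the gas phase.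

Now we walk through the kinds of energy. Zero-point energy is the vibrational energy that every molecule retains even at absolute zero. With that term included, we have a 10.9 kcal/mol barrier above the reactant at its lowest located minimum, in electronic energy with zero-point energy at ωB97M-V/def2-TZVP//B3LYP-D3(BJ)/def2-SVP in the gas phase. Passing to enthalpy, we read a 10.3 kcal/mol barrier above the reactant at its lowest located minimum, in enthalpy at ωB97M-V/def2-TZVP//B3LYP-D3(BJ)/def2-SVP in the gas phase. For free energy in the harmonic treatment, the closure has a 12.4 kcal/mol barrier above the reactant at its lowest located minimum, in free energy (harmonic, 1 atm) at ωB97M-V/def2-TZVP//B3LYP-D3(BJ)/def2-SVP in the gas phase. Treating the low modes after Grimme brings us to an 11.8 kcal/mol barrier above the reactant at its lowest located minimum, in free energy (low modes after Grimme, 1 atm) at ωB97M-V/def2-TZVP//B3LYP-D3(BJ)/def2-SVP in the gas phase.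

Next we change the standard state. The harmonic treatment then carries a 12.4 kcal/mol barrier above the reactant at its lowest located minimum, in free energy (harmonic, 1 M) at ωB97M-V/def2-TZVP//B3LYP-D3(BJ)/def2-SVP in the gas phase. With the low modes after Grimme, we have an 11.8 kcal/mol barrier above the reactant at its lowest located minimum, in free energy (low modes after Grimme, 1 M) at ωB97M-V/def2-TZVP//B3LYP-D3(BJ)/def2-SVP in the gas phase.

We can make the same comparison at the level of the geometries. The barrier, counted from the reactant at its lowest located minimum, falls by 1.1 kcal/mol when enthalpy takes the place of electronic energy at B3LYP-D3(BJ)/def2-SVP in the gas phase. The barrier, counted from the reactant at its lowest located minimum, moves by 1.0 kcal/mol when free energy (harmonic, 1 atm) takes the place of electronic energy at B3LYP-D3(BJ)/def2-SVP in the gas phase: the two values count as about the same.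

What do other levels give on these structures? Level after level on the same structures (the saddle point and the minima on both sides, from B3LYP-D3(BJ)/def2-SVP), the barrier in electronic energy above the reactant at its lowest located minimum in the gas phase reads 14.9 kcal/mol at B3LYP-D3(BJ)/def2-SVP, 14.7 kcal/mol at B3LYP/6-31G(d), 14.2 kcal/mol at B3LYP-D3(BJ)/def2-TZVP, 14.2 kcal/mol at PBE0-D3(BJ)/def2-TZVP and 11.4 kcal/mol at ωB97M-V/def2-TZVP. We now take them one at a time against the level of the geometries. Set against B3LYP-D3(BJ)/def2-SVP, B3LYP/6-31G(d)//B3LYP-D3(BJ)/def2-SVP moves the barrier, counted from the reactant at its lowest located minimum, by 0.2 kcal/mol: the two values count as about the same; both barriers are in electronic energy in the gas phase. Set against B3LYP-D3(BJ)/def2-SVP, B3LYP-D3(BJ)/def2-TZVP//B3LYP-D3(BJ)/def2-SVP moves the barrier, counted from the reactant at its lowest located minimum, by 0.7 kcal/mol: the two values count as about the same; both barriers are in electronic energy in the gas phase. Set against B3LYP-D3(BJ)/def2-SVP, PBE0-D3(BJ)/def2-TZVP//B3LYP-D3(BJ)/def2-SVP moves the barrier, counted from the reactant at its lowest located minimum, by 0.7 kcal/mol: the two values count as about the same; both barriers are in electronic energy in the gas phase.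

Where does the closure lead? The step carries a reaction energy of -44.4 kcal/mol between the minima at the two ends of the path, in electronic energy at B3LYP-D3(BJ)/def2-SVP in the gas phase. The ring closure also shows a reaction energy of -55.0 kcal/mol between the minima at the two ends of the path, in electronic energy at ωB97M-V/def2-TZVP//B3LYP-D3(BJ)/def2-SVP in the gas phase.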